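`C[C:5](=[CH2:3])[N-:2][N+:8]#[C:7]c1ccccc1>>C[C:5]1=[N:2][N:8]=[C:7](c2ccccc2)[CH2:3]1`

`FC(F)[C:5](=[CH2:3])[N-:2][N+:8]#[C:7]c1ccccc1>>FC(F)[C:5]1=[N:2][N:8]=[C:7](c2ccccc2)[CH2:3]1`

As drawn, from left to right, either reaction is a 1,5-electrocyclisation of an N-vinyl nitrile imine.

The single change between the two structures is the group on C5: a methyl group in the methyl member, a difluoromethyl group in the difluoromethyl member. Each reactant is an open chain with a methylene end and a phenyl ring at the other end. Reading along it, C3 is the methylene carbon, double-bonded to C5; C5 is bonded to N2, which carries the formal negative charge; N2 is bonded to N8, which carries the formal positive charge; and N8 is triple-bonded to C7, the carbon that bears the phenyl ring. In both members, C7-C3 forms, and this is the one new bond in the drawing. No bond breaks outright. In the same step, C5-C3 drops to a single bond, N2-C5 rises to a double bond, and C7-N8 goes from a triple to a double bond. The changed group sits on C5, next to C3, an end of the new bond, and C5 is the atom shared by N2-C5 and C5-C3. Each product is a neutral five-membered ring with two adjacent nitrogens and two carbon-nitrogen double bonds.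

Which barrier is the lower is said only for gaps over 1.0 kcal/mol; the geometries come from B3LYP-D3(BJ)/def2-SVP for both kinds of energy, the harmonic frequencies from the same level; the barriers are told at B3LYP-D3(BJ)/def2-SVP, in the gas phase, all of them; both members' barriers are counted from the reactant at its lowest located minimum; a free energy here means 298.15 K and an ideal gas at 1 atm for every molecule.

In electronic energy the calculation gives 17.1 kcal/mol for the methyl member and 18.2 kcal/mol for the difluoromethyl member; the methyl member's is the lower by 1.1 kcal/mol.

The barriers in free energy are 17.7 kcal/mol for the methyl member and 18.8 kcal/mol for the difluoromethyl member; between the two lies a gap of 1.1 kcal/mol, the methyl member being the lower.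

The change from electronic energy to free energy moves the methyl member's barrier by +0.6 kcal/mol and the difluoromethyl member's by +0.6 kcal/mol; the gap, the difluoromethyl member's barrier less the methyl member's, stays at +1.1 kcal/mol: no move, to the tenth.

Over 86 counted pairs, made of 59 reactions of this class, a barrier's move has a median size of 0.7 kcal/mol, a gap's move one of 0.4 kcal/mol, and eight of ten gaps move by no more than 0.6 kcal/mol; counted over the 41 pairs whose gap is called in electronic energy: the same order in free energy in 30, the other order in none, too close to call in 11; this pair is one of those counted.

Turning to a further pair of the class, the estimate of the gap in free energy is the gap in electronic energy, to within 0.6 kcal/mol in eight cases of ten; against a gap's 0.4 kcal/mol, a barrier's own median move is 0.7 kcal/mol: more, but not twice as much; these numbers are on the change of the kind of energy alone, not on how true the harmonic treatment is.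

For this pair the gap's move is 0.0 kcal/mol: within the 0.6 kcal/mol of eight in ten; the pair's order holds: the methyl member has the lower barrier in electronic energy and in free energy.

How often such an estimate holds was counted on some computed cases of the class; for further cases it may hold less often.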